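I see what the forecaster saw: `O=[C:4]=[C:9](Cl)Cl.CC(C)(C)[C:5]#[CH:3]>>CC(C)(C)[C:5]1=[CH:3][C:9](Cl)(Cl)[C:4]1=O`. The forecaster thought C4 would be the electrophilic site. The step drawn here, read from left to right, is a [2+2] cycloaddition of a ketene with an alkyne to a cyclobutenone. Partner A is `O=[C:4]=[C:9](Cl)Cl`, which bears C4 and C9, and partner B is `[CH:3]#[C:5]C(C)(C)C`, which bears C3 and C5.

I read the drawing one atom at a time. C4 is bonded to the oxygen and to C9. C9 bears two chlorines. C5 bears the tert-butyl group, and C3 bears a hydrogen. Two bonds form: C9-C3 and C4-C5. C9-C4 drops to a single bond. C5-C3 drops to a double bond. That is what the drawing gives me, and I commit to it.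

Now the forecaster's line of thought. The forecaster reasoned that the oxygen and the two chlorines would pull electron density away from the ketene carbon. It reasoned that partner A would then be a good acceptor. It expected the pi electrons of partner B to engage C4 first. That should leave C4-C5 fairly short at the transition state. C9-C3 should still be long there. The forecaster reasoned that the tert-butyl group on C5 would push the barrier up. It reasoned that the chlorines would keep partner A very reactive. The forecaster argued that an alkyne would be a weaker nucleophile than an alkene. From this it guessed a barrier above the complex of the partners. The forecaster assumed the ketene would be only partly bent at the transition state. It concluded that the transition state would be central.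

Now I turn to the calculation. I take the lengths one at a time. The transition state has C9-C3 measuring 2.75 Å at the transition state. The forecast of 2.75 Å for C9-C3 is exactly the calculated value and counts as a hit. Next, the optimised structure shows C4-C5 measuring 1.70 Å. The forecast of 2.05 Å for C4-C5 is 0.35 Å longer than the calculated value. The ring of the product gives the scale, with C9-C3 measuring 1.51 Å at the product end of the path and C4-C5 measuring 1.50 Å.

How far have the bonds come? By bond order is meant the Wiberg bond order in the IAO basis, by charge the IAO charge, at B3LYP-D3(BJ)/def2-SVP. The saddle point carries a C9-C3 bond order of 0.16 at the transition state and a C4-C5 bond order of 0.58. The two multiple bonds of the partners stand at a C9-C4 bond order of 1.38 and a C5-C3 bond order of 2.26. C9-C3 has made 15% of its change in bond order, and C4-C5 has made 58% of its change in bond order. The two forming bonds have made 36% of their change in bond order on average, with a synchronicity of 0.42 at the transition state. The blind forecast that the transition state would be central does not hold: this is an early transition state.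

The orbitals come next. Partner B offers the HOMO of partner B at -7.3 eV at B3LYP-D3(BJ)/def2-SVP, and partner A offers the LUMO of partner A at -2.6 eV at B3LYP-D3(BJ)/def2-SVP. The gap from the HOMO of partner B to the LUMO of partner A at B3LYP-D3(BJ)/def2-SVP, 4.7 eV, is smaller than the gap from the HOMO of partner A to the LUMO of partner B at B3LYP-D3(BJ)/def2-SVP, 7.9 eV. I follow the charge across. Partner A has taken up 0.29 e of charge at the transition state.

Now I need energies. Energies are given in electronic energy at ωB97M-V/def2-TZVP//B3LYP-D3(BJ)/def2-SVP in the gas phase, unless something else is named, and a barrier is counted from the complex of the two partners. The partners pay to distort. The electronic distortion energy of partner B at B3LYP-D3(BJ)/def2-SVP in the gas phase, 8.1 kcal/mol, is smaller than that of partner A, 30.5 kcal/mol. Their contact pays back, with an electronic interaction energy of -28.9 kcal/mol between the two distorted partners at the transition state at B3LYP-D3(BJ)/def2-SVP in the gas phase. Between the two ends of the path stands a reaction energy of -52.6 kcal/mol in electronic energy between the minima at the two ends of the path at ωB97M-V/def2-TZVP//B3LYP-D3(BJ)/def2-SVP in the gas phase.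

Last comes the climb itself. Keeping the structures of the saddle point and of the minima on both sides as B3LYP-D3(BJ)/def2-SVP gave them, the barrier in electronic energy above the complex of the two partners in the gas phase is 16.4 kcal/mol at B3LYP-D3(BJ)/def2-SVP, 17.8 kcal/mol at B3LYP-D3(BJ)/def2-TZVP, 20.3 kcal/mol at M06-2X/6-311+G(d,p), 21.1 kcal/mol at ωB97X-D/def2-TZVP and 21.3 kcal/mol at ωB97M-V/def2-TZVP. The blind forecast of 18.0 kcal/mol for the barrier in electronic energy above the complex of the two partners at ωB97M-V/def2-TZVP//B3LYP-D3(BJ)/def2-SVP in the gas phase lies 3.3 kcal/mol under the calculated value.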